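Which bonds have to be made and broken in `C[N+:7]([CH-:3][C:9](C(F)F)=[CH2:4])=[CH2:6]>>C[N:7]1[CH:3]=[C:9](C(F)F)[CH2:4][CH2:6]1`?

As drawn, from left to right, this step is a 1,5-electrocyclisation of a C-vinyl azomethine ylide.

One bond forms, C6-C4, and it joins the two methylene ends of the reactant. No bond breaks. The other three bonds that change stay between the same atoms and change in order. C3-C9 rises to a double bond. N7-C6 drops to a single bond. C9-C4 drops to a single bond.

What does the reactant look like as drawn? It is an open chain of five heavy atoms, running C6, N7, C3, C9, C4, with a double bond at each end of the chain: N7-C6 at one end and C9-C4 at the other. C3 stands in the middle, joined by single bonds to N7 and C9. N7 carries a formal positive charge and C3 a formal negative charge, and the molecule as a whole is neutral.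

What sits at the reacting atoms? N7 bears a methyl group outside the chain. C3 bears one hydrogen. C9 bears the difluoromethyl group and no hydrogen. C4 and C6 each bear two hydrogens and no other substituent.

What is new in the product? It is a five-membered ring, closed by the new C6-C4 bond, with the methyl group on its nitrogen N7 and the difluoromethyl group on C9, the doubly bonded partner of C3. C4 and C6 are now neighbouring methylene groups of the ring, and neither formal charge remains.

Geometries from B3LYP-D3(BJ)/def2-SVP; on them electronic energies in the gas phase, barriers from the reactant at its lowest located minimum. This step's barrier reads 10.1 kcal/mol at B3LYP-D3(BJ)/def2-SVP and 9.6 kcal/mol at ωB97M-V/def2-TZVP, a move by -0.5 kcal/mol. That move has a median of -1.6 kcal/mol in its class (93 steps computed alike) and runs from -1.9 kcal/mol to -0.6 kcal/mol in eight of ten: this step lies over the upper end of that span. What to allow for on a next step of this class computed alike: 1.0 kcal/mol around the barrier at B3LYP-D3(BJ)/def2-SVP with the class's median added, as in eight of ten or more of these steps. On this step itself 10.1 kcal/mol with the median added gives 8.5 kcal/mol, 1.1 kcal/mol from the 9.6 kcal/mol at ωB97M-V/def2-TZVP: outside that allowance; without the median added the miss is 0.5 kcal/mol; this step is one of the 93 steps counted.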